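Notes to self, methane loss from the lactam. Start at the reactant end, with every bond still as drawn. The reactant is `C[C@@H]1C(=O)[NH:6][C@@H:3]1[CH3:7]`, a four-membered ring holding a carbonyl carbon, the nitrogen N6, the carbon C3 and one further carbon that carries its own methyl group. C3 has four neighbours: N6, that ring carbon, the hydrogen H3 and the methyl carbon C7. The products are `C[C@@H]1C(=O)[NH+:6]=[C-:3]1` and methane, `[CH4:7]`.

Reading the two sides against each other gives the bond list. C7-C3 breaks, so the methyl group leaves the ring. C3-H3 breaks as well. C7-H3 forms, and that is how the methyl group ends up as methane. Both things that leave come off the same carbon, C3, which is drawn in the product with a formal negative charge next to a positively charged N6. C3-N6 is drawn single in the reactant and rises to a double bond in the product. At the transition state C3, H3 and C7 make up a three-membered ring, and C3-N6 lies outside it.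

Questions to carry along the path. Where do C7, H3 and C3 stand at the start of the stretch in which the bonds change, and what has the energy reached there? Where on that stretch does the transition state lie? Which of the bonds at C7 has come further at the top? How high is the top? What is left of the old bonds near the product end?

Conventions, so that I do not mix things up afterwards: what follows is electronic energy at B3LYP-D3(BJ)/def2-SVP in the gas phase wherever nothing else is named, with each barrier counted from the minimum at the reactant end of the path. Also, the bond orders are of Wiberg's kind, in the IAO basis and the charges are IAO charges.

Look at the three atoms of the triangle, starting with the distance from H3 to C7: at 1% of the stretch of the path in which the bonds change the electronic energy at B3LYP-D3(BJ)/def2-SVP in the gas phase is 51.2 kcal/mol above the minimum at the reactant end of the path, with C7-H3 at 2.29 Å (bond order 0.00), C3-H3 at 1.09 Å (0.94), C7-C3 at 2.14 Å (0.86).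

Next, the position of the saddle point. In the calculation the transition state comes at 32% of the stretch of the path in which the bonds change. By bond progress, judged by how far the bond changes have come, the transition state is early. For the two bonds at the methyl carbon, at the transition state, C7-H3 is less advanced than C7-C3. As for the shape of the whole route, the path has a single stage.

Now the height. The computed top of the path corresponds to an 87.4 kcal/mol barrier in electronic energy above the minimum at the reactant end of the path at B3LYP-D3(BJ)/def2-SVP in the gas phase. A single point on the same geometry yields a 92.3 kcal/mol barrier in electronic energy above the minimum at the reactant end of the path at ωB97M-V/def2-TZVP//B3LYP-D3(BJ)/def2-SVP in the gas phase.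

Past the saddle point, the thing to check is where H3 now sits between C3 and C7, and how distant the methyl carbon is from the ring: at 75% of the stretch of the path in which the bonds change the electronic energy at B3LYP-D3(BJ)/def2-SVP in the gas phase is 70.8 kcal/mol above the minimum at the reactant end of the path, with C7-H3 at 1.11 Å (bond order 0.85), C3-H3 at 1.78 Å (0.11), C7-C3 at 2.69 Å (0.11).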